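One bond has to be made and one has to be broken in this reaction: `O=C(/C=C/c1cccc(/C=C/c2ccc3ccccc3n2)c1)c1cc(Cl)cc(-c2nn[nH]n2)[c:3]1[O-:8].C[CH2:7][Br:1]>>C[CH2:7][O:8][c:3]1c(C(=O)/C=C/c2cccc(/C=C/c3ccc4ccccc4n3)c2)cc(Cl)cc1-c1nn[nH]n1.[Br-:1]`. O8-C7 forms, and C7-Br1 breaks. O8 sits on the ring carbon C3, and C7 is the methylene carbon of the bromoethane, bearing Br1. The formal negative charge is on O8 in the reactants and on Br1 in the products. In kind, the step is a displacement of halide from an alkyl halide by an aryloxide.

How high is the saddle point between these two sides, and does that question have one answer? Which kind of energy does a barrier belong to, and what is its zero?

Take one convention to begin with: barriers are measured from the separated molecules and given as gas-phase electronic energy, where nothing else is named. The neural network potential OrbMol v2 gave energies and geometries alike. For this step the calculation gives a barrier of 7.2 kcal/mol in electronic energy above the separated molecules. Only one starting conformer was followed.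

What happens when the kind of energy changes? The electronic energy is the bare one, and the next kind available here is free energy. The treatment of low modes after Grimme gives each vibration an entropy between that of a harmonic oscillator and that of a free rotor, closer to the rotor the softer the vibration, while zero-point energy and enthalpy stay harmonic. With that treatment, the saddle point comes out at a barrier of 20.3 kcal/mol in free energy (298 K, 1 atm, low modes after Grimme) above the separated molecules. Set beside the first figure, the barrier, counted from the separated molecules, rises by 13.1 kcal/mol when free energy takes the place of electronic energy. Most of that rise is the price of joining two freely moving molecules into one.

Is there a second zero for the count? The two reactants also form a bound pair, a minimum of its own on the reactant side. Taken from that minimum, the electronic figure becomes a barrier of 21.9 kcal/mol in electronic energy above the complex of the two partners. Put as a gap between the two zeros, counted from the complex of the two partners the barrier in electronic energy is 14.7 kcal/mol higher than counted from the separated molecules. In free energy, the corresponding figure is a barrier of 21.2 kcal/mol in free energy above the complex of the two partners. The potential's training target was ωB97M-V/def2-TZVPD, which it reproduces approximately.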